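Take `[H]/[N:6]=[CH:5]\C[CH2:7][C:1](C)(C(C)O)[CH3:4]>>C1[CH:5]([NH2:6])[CH2:7]1.CC(O)[C:1](C)=[CH2:4]`: which bonds have to be made, and which broken? C5-C7 and N6-H4 form, while C1-C7 and C4-H4 break. C1-C4 rises to a double bond, and C5-N6 drops to a single bond. Read from the drawing, one chain gives two molecules. C5, C7 and the unlabelled methylene between them close a ring of three carbons, with the amino group on C5. H4 moves from C4 to N6, and C1 departs with its methyl group, its hydroxyethyl group and C4 as an alkene.

Here the drawing stops: it gives no energy for any of this. What has to be known before a number means anything? First, where the structures come from. The saddle point and the minima on both sides were optimised at B3LYP-D3(BJ)/def2-SVP in gas phase, and at that saddle point the reacting atoms form a ring of six atoms. Every other level here is a single point on those structures.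

That leaves three open questions. How high is the barrier at the level that found the structures? What do the other levels give for this saddle point? And how far from the first number does each of them lie?

What follows is electronic energy at B3LYP-D3(BJ)/def2-SVP in the gas phase wherever nothing else is named, with each barrier counted from the minimum at the reactant end of the path. The step has to cross a barrier in electronic energy above the minimum at the reactant end of the path at B3LYP-D3(BJ)/def2-SVP in the gas phase that comes to 82.6 kcal/mol. Is one number enough? The first single point brings a barrier in electronic energy above the minimum at the reactant end of the path at B3LYP/def2-SVP//B3LYP-D3(BJ)/def2-SVP in the gas phase that comes to 83.6 kcal/mol. Then stands a barrier in electronic energy above the minimum at the reactant end of the path at M06-2X/def2-TZVP//B3LYP-D3(BJ)/def2-SVP in the gas phase that comes to 89.0 kcal/mol. The third single point brings a barrier in electronic energy above the minimum at the reactant end of the path at ωB97M-V/def2-TZVP//B3LYP-D3(BJ)/def2-SVP in the gas phase that comes to 91.3 kcal/mol.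

The sceptic owes the other end of the path the same questions. A reaction energy rests on the two minima. For this step the calculation finds a reaction energy in electronic energy between the minima at the two ends of the path at B3LYP-D3(BJ)/def2-SVP in the gas phase that comes to 31.0 kcal/mol. The single points, taken in the same sequence, start with a reaction energy in electronic energy between the minima at the two ends of the path at B3LYP/def2-SVP//B3LYP-D3(BJ)/def2-SVP in the gas phase that comes to 27.1 kcal/mol. Next stands a reaction energy in electronic energy between the minima at the two ends of the path at M06-2X/def2-TZVP//B3LYP-D3(BJ)/def2-SVP in the gas phase that comes to 27.2 kcal/mol. The third brings a reaction energy in electronic energy between the minima at the two ends of the path at ωB97M-V/def2-TZVP//B3LYP-D3(BJ)/def2-SVP in the gas phase that comes to 29.7 kcal/mol.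

Only the last question remains: for the barrier, how far does each single point stand from the level of the geometry? For the first of them, in electronic energy in the gas phase, the change from B3LYP-D3(BJ)/def2-SVP to B3LYP/def2-SVP//B3LYP-D3(BJ)/def2-SVP moves the barrier, counted from the minimum at the reactant end of the path, by 1.0 kcal/mol, which counts as about the same. For the second, in electronic energy in the gas phase, the change from B3LYP-D3(BJ)/def2-SVP to M06-2X/def2-TZVP//B3LYP-D3(BJ)/def2-SVP raises the barrier, counted from the minimum at the reactant end of the path, by 6.4 kcal/mol. For the third, in electronic energy in the gas phase, the change from B3LYP-D3(BJ)/def2-SVP to ωB97M-V/def2-TZVP//B3LYP-D3(BJ)/def2-SVP raises the barrier, counted from the minimum at the reactant end of the path, by 8.8 kcal/mol.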